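`C[C:8](=[CH2:4])[C:3](F)=[CH2:6].C1COC([CH:7]=[O:9])O1`

What goes along with the barrier when the group on C7 changes from one member to the next?

The bonds to be made and changed can be read off `C[C:8](=[CH2:4])[C:3](F)=[CH2:6].C1COC([CH:7]=[O:9])O1>>C[C:8]1=[C:3](F)[CH2:6][O:9][C@H:7](C2OCCO2)[CH2:4]1`: two new bonds form, C4-C7 and C6-O9, while C7-O9 drops to a single bond, C4-C8 and C3-C6 each drop to a single bond, and C8-C3 rises to a double bond. In every member the reacting atoms form a ring of six atoms at the transition state. The diene `[CH2:4]=[C:8](C)[C:3](=[CH2:6])F` is the same throughout, with the fluorine on C3 and the methyl group on C8.

What differs is the group on C7, and C7 itself takes a new bond, to C4. So the change sits directly on a reacting atom. Look at the atom of that group joined to C7. In `O=CC1OCCO1` and `COC(C=O)OC` it is a carbon carrying two oxygens, held in a ring of five atoms in the 1,3-dioxolan-2-yl member and as two methoxy groups in the dimethoxymethyl member. In `O=CC(F)F` that carbon carries two fluorines. In `CC(=O)OCC=O` it is a methylene carbon carrying one ester oxygen. In `O=Cc1ncco1` it is a ring carbon standing between an oxygen and a nitrogen.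

How high is the climb to the transition state in each member? What follows is electronic energy at ωB97M-V/def2-TZVP on geometries from B3LYP-D3(BJ)/def2-SVP in the gas phase, with each barrier counted from the separated molecules, wherever nothing else is named. In the calculation, in rising order of the barrier in electronic energy above the separated molecules at ωB97M-V/def2-TZVP//B3LYP-D3(BJ)/def2-SVP in the gas phase: the difluoromethyl member, 21.2 kcal/mol, and the 1,3-dioxolan-2-yl member, 21.3 kcal/mol, about the same; the dimethoxymethyl member, 23.9 kcal/mol; the oxazol-2-yl member, 25.8 kcal/mol; the acetoxymethyl member, 27.5 kcal/mol.

Which other quantity changes along with these barriers? Take one at a time, beginning with the energy of the whole reaction. Computed for the same members, in rising order of the reaction energy in electronic energy between the separate, relaxed molecules of the two sides at ωB97M-V/def2-TZVP//B3LYP-D3(BJ)/def2-SVP in the gas phase: the difluoromethyl member, -32.9 kcal/mol; the 1,3-dioxolan-2-yl member, -31.7 kcal/mol; the dimethoxymethyl member, -30.5 kcal/mol; the oxazol-2-yl member, -27.6 kcal/mol, and the acetoxymethyl member, -27.2 kcal/mol, about the same. Does the reaction energy go along with the barrier here?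

Among the five members, in every pair that differs in both, the lower barrier in electronic energy above the separated molecules at ωB97M-V/def2-TZVP//B3LYP-D3(BJ)/def2-SVP in the gas phase goes with the lower reaction energy between the separate, relaxed molecules of the two sides; in one further pair the barrier differs though the reaction energy does not.

Next come the two new bonds at the transition state. By bond order is meant the Wiberg bond order in the IAO basis, by charge the IAO charge, at B3LYP-D3(BJ)/def2-SVP. Where along the path does the saddle point stand in these members? The transition state is central in all five members.

How long is the forming bond C6-O9 at that point? Among the optimised geometries, in rising order of the length of C6-O9 at the transition state: the oxazol-2-yl member, 1.96 Å; the dimethoxymethyl member, 2.05 Å, and the acetoxymethyl member, 2.06 Å, about the same; the 1,3-dioxolan-2-yl member, 2.12 Å, and the difluoromethyl member, 2.12 Å, about the same. Does this distance go along with the barrier?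

Among the five members, in seven of the eight pairs that differ in both, the lower barrier in electronic energy above the separated molecules at ωB97M-V/def2-TZVP//B3LYP-D3(BJ)/def2-SVP in the gas phase goes with the longer C6-O9 distance at the transition state, in the other one with the shorter; in one further pair the barrier differs though that distance does not.

Now two single members, each seen through both of its new bonds. Which of the two has come further in the 1,3-dioxolan-2-yl member? Its optimised structure has 1.98 Å for C4-C7 and 2.12 Å for C6-O9 at the transition state of the 1,3-dioxolan-2-yl member. At the transition state of the 1,3-dioxolan-2-yl member, C6-O9 is less advanced than C4-C7. The same question goes to the difluoromethyl member, whose optimised structure has 2.00 Å for C4-C7 and 2.12 Å for C6-O9 at the transition state of the difluoromethyl member. At the transition state of the difluoromethyl member, C6-O9 is less advanced than C4-C7.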